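Take the reaction `C[Si](C)(C)[CH:6]=[N+:5]=[N-:8].FC(F)(F)[C:7]#[CH:9]>>C[Si](C)(C)[C@@H:6]1[N:5]=[N:8][CH:9]=[C:7]1C(F)(F)F`. Which groups sit on the reacting atoms? On the left of the arrow, C6 carries a trimethylsilyl group and one hydrogen. It is doubly bound to N5, which is doubly bound to the terminal N8. N5 bears the formal positive charge and N8 the formal negative one. In the alkyne, C7 carries the trifluoromethyl group, C9 carries one hydrogen, and a triple bond joins the two carbons. The silicon is bonded directly to C6, whereas the three fluorines sit on a carbon attached to C7. Neither group stands on a nitrogen or on C9.

Which atoms join up? The chain C6, N5, N8 offers two ends, and the alkyne offers two carbons. In the product, C6 is bonded to C7 and N8 to C9. So the carbon with the silyl group meets the carbon with the trifluoromethyl group, and the terminal nitrogen meets the carbon with the hydrogen. The two new bonds are C6-C7 and N8-C9.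

What does the product look like? A five-membered ring runs C6, N5, N8, C9, C7 and back to C6. C6-N5 drops to a single bond, and C7-C9 drops to a double bond. N5-N8 is drawn double on both sides of the arrow, and the formal charges on N5 and N8 are gone. C6 now has four single bonds, to silicon, hydrogen, N5 and C7, and it is drawn as a stereocentre. The two groups end on neighbouring ring atoms.

How high is the saddle point between these structures? Energies are electronic, at B3LYP-D3(BJ)/def2-SVP; the barrier is counted from the complex of the two partners; each number in a solvent rests on single points at the gas-phase geometries and is set against the gas phase; 0.5 kcal/mol or less counts as about the same. The calculation gives a barrier of 13.2 kcal/mol in the gas phase. At the saddle point the reacting atoms C6, N5, N8, C9 and C7 form a ring of five atoms.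

The conductor-like model lowers the barrier by 0.3 kcal/mol in acetonitrile and lowers it by 0.1 kcal/mol in toluene: both count as about the same as in the gas phase. SMD lowers the barrier by 0.7 kcal/mol in acetonitrile and lowers it by 0.4 kcal/mol in toluene: the second counts as about the same as in the gas phase. N5 stands between C6 and N8 in every structure of the step. For each solvent the two continuum models, the conductor-like one and SMD, give barriers within 0.5 kcal/mol of each other.

Charges are IAO charges. The labelled atoms are C6 with its silyl group and hydrogen, N5 and N8 of the diazo unit, and C7 and C9 of the alkyne; at them C6-C7 and N8-C9 form, C6-N5 drops to a single bond and C7-C9 drops to a double bond. The labelled atoms bear 0.19 e less charge, whatever its sign, at the transition state than at the reactant end of the path. In every 100 steps computed alike whose labelled atoms bear over 0.10 e less charge, signs aside, at the transition state, acetonitrile in the conductor-like model lowers the barrier in 31, raises it in 34 and leaves it about the same in 35: this step belongs to the 35 with about the same barrier; in SMD acetonitrile lowers this step's barrier.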